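What has to happen to the atoms in `C[CH:7]([C:4]#N)/[C:1](O)=[N:8]/N>>C/[CH:7]=[C:1](/O)[N:8](N)[C:4]#N`?

The bond N8-C4 has to be made and the bond C7-C4 has to be broken. In the same step C7-C1 rises to a double bond and C1-N8 drops to a single bond, and the two drawn structures show exactly that. The steps of its class are taken from two public data sets and computed anew: those in which the same pattern of bonds between the same elements forms, breaks and changes in order.

Start with the reactant, an open chain with no ring in it. C7 is a saturated carbon: it bears one hydrogen, a methyl group, C1, and C4, the carbon of a cyano group. C1 bears a hydroxyl group and stands double-bonded to N8. N8 bears an amino group, joined through a single nitrogen-nitrogen bond. So the chain of reacting atoms runs C4, C7, C1, N8, and the two ends of that chain are the atoms that have to become bonded. The cyano group moves as one unit: C4 keeps its triple bond to the cyano nitrogen on both sides of the arrow, and what changes for C4 is its single-bond partner, C7 on the left and N8 on the right. The hydrogen and the methyl group stay on C7, the hydroxyl group stays on C1 and the amino group stays on N8, so reactant and product are isomers. At the saddle point the reacting atoms C7, C1, N8 and C4 form a ring of four atoms. New in the product are the N8-C4 bond and the C7-C1 double bond: N8 now bears the cyano group, and C7 is now a doubly bonded carbon.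

Barriers from the minimum at the reactant end of the path, in electronic energy, in the gas phase, on geometries optimised at B3LYP-D3(BJ)/def2-SVP. -0.3 kcal/mol: by so much this step's barrier moves from B3LYP/def2-SVP, 66.5 kcal/mol, to B3LYP-D3(BJ)/def2-SVP, 66.2 kcal/mol. Eight of ten of the 282 steps of its class computed alike show a move between -0.8 kcal/mol and +0.5 kcal/mol, with a median of -0.1 kcal/mol: this step lies inside that span. The class's median move, -0.1 kcal/mol, is small: what counts on a next step of this class computed alike is the allowance: the barrier at B3LYP/def2-SVP with the median added came within 0.7 kcal/mol of the barrier at B3LYP-D3(BJ)/def2-SVP in eight of ten or more of these steps. On this step itself 66.5 kcal/mol with the median added gives 66.4 kcal/mol, 0.2 kcal/mol from the 66.2 kcal/mol at B3LYP-D3(BJ)/def2-SVP: within that allowance; without the median added the miss is 0.3 kcal/mol; this step is one of the 282 steps counted.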